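`C[N:5](C)[CH2:1][N:9]=[C:8]=O`

N5-C8 and C1-N5 are the bonds to make and break in `C[N:5](C)[CH2:1][N:9]=[C:8]=O>>C[N:5](C)[C:8](=O)[N:9]=[CH2:1]`. A carbon-nitrogen bond forms, a carbon-nitrogen bond breaks, a carbon-nitrogen single bond becomes a double bond and a carbon-nitrogen double bond becomes a single bond: this step and the other members of its class, steps that start from one molecule, taken from a public data set and computed anew, share this pattern of bonds. The sorting looks at the changing bonds and at which of them share an atom, at nothing beyond in the molecule; the members hold up to 10 non-hydrogen atoms.

Reactant: one open-chain molecule. N5 is an amine nitrogen with two methyl groups, and its third bond runs to C1. C1 is a methylene carbon with two hydrogens, and it links N5 to N9. N9 is the nitrogen of an isocyanate group: it holds C1 by a single bond and C8 by a double bond. C8 is the carbon of that group, double-bonded to N9 on one side and to oxygen on the other, with no hydrogen on it. Along the chain, C1 and N9 stand between the amine nitrogen N5 and the isocyanate carbon C8.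

Now the changes. N5-C8 forms and C1-N5 breaks, which takes the dimethylamino group off C1 and puts it on C8. N9-C8 drops to a single bond and C1-N9 rises to a double bond. At the saddle point C1, N5, C8 and N9 form a ring of four atoms. New in the product: C8 bears N5 beside N9 and the oxygen, a dimethylamide group, and N9 bears a methylene end, C1, through its double bond.

In this class one molecule passes through the saddle point; its barriers here are measured from the minimum at the reactant end of the path, at B3LYP-D3(BJ)/def2-SVP, gas phase, on that level's own geometries and harmonic frequencies. At absolute zero the vibrations still hold energy, the zero-point energy; its change up to the saddle point corrects the electronic barrier. For this step the calculation gives 47.2 kcal/mol in electronic energy and 45.7 kcal/mol with zero-point energy: its correction is -1.5 kcal/mol. 99 of this class's steps give a median correction of -1.6 kcal/mol; their middle four fifths span -2.5 kcal/mol to -0.8 kcal/mol; the step told here lies inside that range. With 1.6 kcal/mol taken off, the electronic barrier met the barrier with zero-point energy within 0.9 kcal/mol in at least four of five counted steps; the same serves for a further step of the class. What the median correction gives here, 45.6 kcal/mol, misses the computed 45.7 kcal/mol by 0.1 kcal/mol: inside the margin.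

How often such an estimate holds was counted on some computed cases of the class; for further cases it may hold less often.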